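What sits on the atoms that react? The ring of `FC(F)[CH:8]1[CH:9]=[CH:7][CH2:3][CH:1]=[CH:6]1` has six carbon atoms. C8 carries a difluoromethyl group and one hydrogen, H8. C3 carries two hydrogens, H3 among them, and no other group. Between C8 and C3 lie C9 and C7 on one side and C1 and C6 on the other, and the ring is drawn with its two double bonds at C9-C7 and C1-C6.

What does the drawing demand?

As drawn, from left to right, this step is a loss of dihydrogen from a cyclohexa-1,4-diene to an arene.

H8-C8 breaks, C3-H3 breaks and H8-H3 forms: two bonds lost, one new bond made. The other hydrogen on C3 stays on the ring, and the difluoromethyl group stays on C8. The products are `FC(F)c1ccccc1` and `[H][H]`.

The drawing settles which atoms take part. It leaves open how high the climb is, where its top lies, how many stages the path has, and which of the two breaking bonds goes first, if either does. Each of these needs a number, and a drawing holds none.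

What could be reasoned from the structures alone? The forecaster reasoned that no intermediate would appear, and that both carbon-hydrogen bonds would stretch toward a common point while the arene formed. Such a path would run through one transition state in a single stage. The forecaster argued that two carbon-hydrogen bonds, which it mistook for strong ones though both are doubly allylic and so weak for their kind, would have to be largely broken before the new bond and the arene repaid anything. It reasoned that the two hydrogens would have to bend out of their ordinary positions to meet. The forecaster inferred a value for the barrier from those costs. The overall step was expected to be roughly thermoneutral to mildly favourable, so the transition state should lie near the middle of the path. The difluoromethyl group on C8 should make H8-C8 the weaker of the two breaking bonds. The forecaster concluded that H8-C8 would change before C3-H3.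

What has to be known to test this? Where the atoms stand along the path, and what each place costs. Two conventions apply to every number that comes now. The level is B3LYP-D3(BJ)/def2-SVP in the gas phase and the energies are given in electronic energy, unless something else is named; a barrier is counted from the minimum at the reactant end of the path. Throughout, by bond order is meant the Wiberg bond order in the IAO basis.

Near the start of the stretch in question, what separates H8 from H3, and what still ties each of them to the ring?

At 2% of the stretch of the path in which the bonds change the electronic energy at B3LYP-D3(BJ)/def2-SVP in the gas phase is 22.6 kcal/mol above the minimum at the reactant end of the path, with H8-H3 at 1.62 Å (bond order 0.04), H8-C8 at 1.15 Å (0.84), C3-H3 at 1.15 Å (0.87).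

Where, then, is the top of the climb? The transition state lies at 36% of the stretch of the path in which the bonds change. A place on the path is one thing, the state of the bonds there another. What do H8-H3, H8-C8 and C3-H3 look like at the top?

At 36% of the stretch of the path in which the bonds change the electronic energy at B3LYP-D3(BJ)/def2-SVP in the gas phase is 47.9 kcal/mol above the minimum at the reactant end of the path, with H8-H3 at 1.03 Å (bond order 0.43), H8-C8 at 1.50 Å (0.45), C3-H3 at 1.50 Å (0.46).

How much does that top cost? The climb comes out as a barrier of 47.9 kcal/mol in electronic energy above the minimum at the reactant end of the path at B3LYP-D3(BJ)/def2-SVP in the gas phase, beside a barrier of 51.6 kcal/mol in electronic energy above the minimum at the reactant end of the path at ωB97M-V/def2-TZVP//B3LYP-D3(BJ)/def2-SVP in the gas phase. As to the height, the blind forecast of 43.0 kcal/mol for the barrier in electronic energy above the minimum at the reactant end of the path at B3LYP-D3(BJ)/def2-SVP in the gas phase came out 4.9 kcal/mol too low.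

Where does the saddle point stand between the two ends? The blind forecast that the transition state would be central holds: judged by how far the bond changes have come, the transition state is central.

Do the two carbon-hydrogen bonds part one after the other? H8-C8 reaches half of its change at 36% of the stretch of the path in which the bonds change, and C3-H3 reaches half of its change at 36% of that stretch. At the transition state, H8-C8 and C3-H3 are about equally far along. On their sequence, the blind forecast that H8-C8 would change before C3-H3 along the path does not hold: along the path H8-C8 and C3-H3 change together.

And the shape of the whole path? The forecast that the path would run in one stage holds: the path has a single stage.

One place remains to inspect, close to the end of the stretch, and the same three bonds are the ones to read there.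

At 96% of the stretch of the path in which the bonds change the electronic energy at B3LYP-D3(BJ)/def2-SVP in the gas phase is 23.3 kcal/mol above the minimum at the reactant end of the path, with H8-H3 at 0.77 Å (bond order 0.93), H8-C8 at 2.09 Å (0.05), C3-H3 at 2.09 Å (0.05). The point at 96% of that stretch is not the path's end: its energy stands 25.4 kcal/mol above the minimum at the product end of the path. The step has a -2.1 kcal/mol reaction energy in electronic energy between the minima at the two ends of the path at B3LYP-D3(BJ)/def2-SVP in the gas phase. B3LYP-D3(BJ)/def2-SVP puts this step's reaction energy too low: on the same geometries ωB97M-V/def2-TZVP gives +2.1 kcal/mol. In electronic energy the step is therefore uphill, not downhill.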